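Which bonds have to be made and broken in `FC(F)[C:7]1=[CH:2][C@@H:5]2[CH:6]=[CH:11][C@H:9]1[CH2:1][CH2:10]2>>FC(F)[c:7]1[cH:2][cH:5][cH:6][cH:11][cH:9]1.[CH2:1]=[CH2:10]`? Two bonds break, C5-C10 and C9-C1, and no bond forms between atoms that were apart. C1-C10 rises to a double bond. These two carbons leave as `C=C`.

What holds those two bonds in the reactant? C5 and C9 are the bridgeheads of a bicyclic skeleton, each with one hydrogen, and three bridges of two carbons link them. One bridge is C2 and C7, drawn with a double bond. One is C6 and C11, also drawn with a double bond. The third is the saturated pair of methylene carbons, C10 on C5 and C1 on C9. Any two bridges close a six-membered ring with the bridgeheads.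

Are the two bonds to be broken alike as drawn? The difluoromethyl group stands on C7, and C7 is bonded to C9. C9-C1 therefore starts at the bridgehead next to the substituted carbon, while C5-C10 starts at the bridgehead bonded to C2, which carries a hydrogen. The group makes the two bonds different as drawn.

What becomes of the six carbons left behind? C7, C2, C5, C6, C11 and C9 already form a ring in the reactant, and this ring ends up as the benzene ring of `FC(F)[c:7]1[cH:2][cH:5][cH:6][cH:11][cH:9]1`. C5 and C9 then each hold two ring neighbours and one hydrogen. C5-C2, C5-C6, C7-C9 and C9-C11 gain double-bond character. C2-C7 and C11-C6 give up part of theirs. The difluoromethyl group stays on C7 throughout.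

How high is the saddle point between these two ends?

Energies are electronic, at B3LYP-D3(BJ)/def2-SVP; the barrier is counted from the minimum at the reactant end of the path; each number in a solvent rests on single points at the gas-phase geometries and is set against the gas phase; 0.5 kcal/mol or less counts as about the same. For the cleavage of `FC(F)C1=C[C@@H]2C=C[C@H]1CC2` the calculation finds a barrier of 29.3 kcal/mol in the gas phase.

Acetonitrile lowers the barrier by 0.5 kcal/mol in the conductor-like model and raises it by 0.1 kcal/mol in SMD: both count as about the same as in the gas phase. Toluene lowers the barrier by 0.3 kcal/mol in the conductor-like model and raises it by 0.5 kcal/mol in SMD: both count as about the same as in the gas phase. In the conductor-like model the barrier comes out about the same in acetonitrile and in toluene: 0.2 kcal/mol apart.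

Charges are IAO charges. The labelled atoms are, as drawn, the six ring carbons C7, C2, C5, C6, C11 and C9 and the two methylene carbons C1 and C10; at them C5-C10 and C9-C1 break, C1-C10 rises to a double bond, and the ring bonds C5-C2, C5-C6, C7-C9, C9-C11, C2-C7 and C11-C6 change their order. At the transition state the labelled atoms bear about as much charge, signs aside, as at the reactant end of the path. In every 100 steps computed alike whose labelled atoms bear about as much charge, signs aside, at the transition state, acetonitrile in the conductor-like model lowers the barrier in 51, raises it in 16 and leaves it about the same in 33: this step belongs to the 33 with about the same barrier; in SMD acetonitrile leaves this step's barrier about the same.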